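Note to self: read this one from the drawing. Groups on the reacting atoms come straight off the structures: `CO[c:1]1o[cH:4][cH:9][cH:2]1.CC(C)OC[CH:7]=[O:6]>>CO[C@:1]12O[C@H:4]([CH:9]=[CH:2]1)[C@@H:7](COC(C)C)[O:6]2`. In the five-membered ring, C1 carries the methoxy group and C4 carries a hydrogen, and both are bonded to the ring oxygen. C7 is the aldehyde carbon, double-bonded to O6, and it bears a hydrogen and the isopropoxymethyl chain. Two bonds form: C4-C7 and C1-O6. C7-O6 drops to a single bond, C9-C2 rises to a double bond, and C4-C9 and C2-C1 drop to single bonds.

The step drawn here, read from left to right, is a hetero-Diels-Alder reaction of a diene with a heterodienophile.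

The reacting atoms form a ring of six atoms at the transition state, and the path is exo.

The forecaster reasoned that a carbonyl partner without a catalyst would be a poor one. It expected the pairing of the methoxy-bearing ring with the aldehyde to bring the barrier below that of an unactivated pair. The forecaster argued that giving up the ring's conjugation would cost energy. It thought the lost carbon-oxygen double bond and the oxygen-bridged bicycle would cost energy too. It reasoned that the two new sigma bonds should outweigh those costs. It also expected the product carbon with three oxygens on it to pull the reaction energy down, and it expected a downhill reaction overall.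

Now for the height of the saddle point. Unless something else is named, barriers are counted from the separated molecules and given in electronic energy, in the gas phase, at ωB97M-V/def2-TZVP//B3LYP-D3(BJ)/def2-SVP. The calculation gives a 12.3 kcal/mol barrier at ωB97M-V/def2-TZVP//B3LYP-D3(BJ)/def2-SVP in the gas phase, in electronic energy, above the separated molecules. The blind forecast of 22.0 kcal/mol for the barrier in electronic energy above the separated molecules at ωB97M-V/def2-TZVP//B3LYP-D3(BJ)/def2-SVP in the gas phase came out 9.7 kcal/mol too high.

Next, the kinds of energy, one at a time. Zero-point energy is the vibrational energy a molecule keeps even in its lowest state. With that term included, the saddle point stands at a 14.2 kcal/mol barrier at ωB97M-V/def2-TZVP//B3LYP-D3(BJ)/def2-SVP in the gas phase, in electronic energy with zero-point energy, above the separated molecules. Enthalpy brings a 13.4 kcal/mol barrier at ωB97M-V/def2-TZVP//B3LYP-D3(BJ)/def2-SVP in the gas phase, in enthalpy, above the separated molecules. Free energy brings a 27.6 kcal/mol barrier at ωB97M-V/def2-TZVP//B3LYP-D3(BJ)/def2-SVP in the gas phase, in free energy (harmonic, 1 atm), above the separated molecules. The treatment of the low modes gives a 28.3 kcal/mol barrier at ωB97M-V/def2-TZVP//B3LYP-D3(BJ)/def2-SVP in the gas phase, in free energy (low modes after Grimme, 1 atm), above the separated molecules. The other standard state gives a 25.8 kcal/mol barrier at ωB97M-V/def2-TZVP//B3LYP-D3(BJ)/def2-SVP in the gas phase, in free energy (harmonic, 1 M), above the separated molecules. Combining that standard state with the low-mode treatment gives a 26.4 kcal/mol barrier at ωB97M-V/def2-TZVP//B3LYP-D3(BJ)/def2-SVP in the gas phase, in free energy (low modes after Grimme, 1 M), above the separated molecules.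

Last, where the step leads. The path ends with a -4.1 kcal/mol reaction energy at ωB97M-V/def2-TZVP//B3LYP-D3(BJ)/def2-SVP in the gas phase, in electronic energy, between the minima at the two ends of the path. The same minima show a 3.2 kcal/mol reaction energy at B3LYP-D3(BJ)/def2-SVP in the gas phase, in electronic energy, between the minima at the two ends of the path. The separated molecules show a -9.1 kcal/mol reaction energy at ωB97M-V/def2-TZVP//B3LYP-D3(BJ)/def2-SVP in the gas phase, in electronic energy, between the separate, relaxed molecules of the two sides. The blind forecast of -6.0 kcal/mol for the reaction energy in electronic energy between the separate, relaxed molecules of the two sides at ωB97M-V/def2-TZVP//B3LYP-D3(BJ)/def2-SVP in the gas phase came out 3.1 kcal/mol too high.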